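`C/[N:2]=[N:1]/[CH:8]=[CH:3]/O`

A: Start with the bonds. C3-N2 forms, and that is the one new bond. The reactant `C/[N:2]=[N:1]/[CH:8]=[CH:3]/O` is an open chain; the product `C[N:2]1[N:1]=[CH:8][CH:3]1O` is a ring.
B: What happens to the bonds between the two ends?
A: C3-C8 drops to a single bond. C8-N1 rises to a double bond. N1-N2 drops to a single bond. The methyl group stays on N2 and the hydroxyl group stays on C3.
B: So every bond of the chain from N2 round to C3 changes its drawn order. What do the reacting atoms look like at the saddle point?
A: There they form a ring of four atoms: N2, N1, C8 and C3.
B: Good. Now the energies. How high is the barrier, and how far does the number move when the functional and the basis set are changed on the same set of optimised structures?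
A: The convention comes ahead of any number: barriers are counted from the minimum at the reactant end of the path; unless something else is named they are given in electronic energy, in the gas phase, at B3LYP-D3(BJ)/def2-SVP.
B: Then take the geometry's own level.
A: For the ring closure the calculation gives a barrier of 29.2 kcal/mol in electronic energy above the minimum at the reactant end of the path at B3LYP-D3(BJ)/def2-SVP in the gas phase. For the way from chain to ring it gives a reaction energy of 11.7 kcal/mol in electronic energy between the minima at the two ends of the path at B3LYP-D3(BJ)/def2-SVP in the gas phase.
B: Keep the functional and the basis set, and take the dispersion term away. What is left?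
A: The calculation then gives a barrier of 29.6 kcal/mol in electronic energy above the minimum at the reactant end of the path at B3LYP/def2-SVP//B3LYP-D3(BJ)/def2-SVP in the gas phase. As for the shift, at B3LYP-D3(BJ)/def2-SVP, in electronic energy, the D3(BJ) dispersion term moves the barrier, counted from the minimum at the reactant end of the path, by 0.4 kcal/mol, which counts as about the same. Between the two minima it finds a reaction energy of 12.5 kcal/mol in electronic energy between the minima at the two ends of the path at B3LYP/def2-SVP//B3LYP-D3(BJ)/def2-SVP in the gas phase.
B: And with the other functional and the other basis set?
A: There the calculation gives a barrier of 29.3 kcal/mol in electronic energy above the minimum at the reactant end of the path at ωB97M-V/def2-TZVP//B3LYP-D3(BJ)/def2-SVP in the gas phase, and for chain against ring it gives a reaction energy of 7.2 kcal/mol in electronic energy between the minima at the two ends of the path at ωB97M-V/def2-TZVP//B3LYP-D3(BJ)/def2-SVP in the gas phase.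
B: What is the shift of the barrier against the geometry's own level?
A: According to the calculation, going from B3LYP-D3(BJ)/def2-SVP to ωB97M-V/def2-TZVP//B3LYP-D3(BJ)/def2-SVP, in electronic energy in the gas phase, moves the barrier, counted from the minimum at the reactant end of the path, by 0.1 kcal/mol, which counts as about the same.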